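Which bonds have to be made and broken in `CC(=O)[C:8]#[N+:1][O-:3].CO/[CH:6]=[CH:4]/C>>CO[C@@H:6]1[O:3][N:1]=[C:8](C(C)=O)[C@H:4]1C`? Two bonds form, C8-C4 and O3-C6. C8-N1 drops to a double bond, and C4-C6 drops to a single bond. N1-O3 is drawn as a single bond on both sides of the arrow.

One partner is a nitrile oxide, a chain of three atoms running C8, N1, O3. C8 is triply bonded to N1 and carries an acetyl group, N1 bears a formal positive charge and O3 a formal negative charge. The other partner is an alkene with the two carbons C6 and C4. C6 carries a methoxy group and a hydrogen, C4 carries a methyl group and a hydrogen, and the methoxy and methyl groups are drawn on opposite sides of the double bond.

Reading the chain from end to end, its two terminal atoms, C8 and O3, are the ones that take up new neighbours, while N1 in the middle takes up none. Each alkene carbon takes up one new neighbour, so the two molecules join at two points and a ring closes. The drawn product pairs O3 with C6, the carbon bearing the methoxy group, and C8 with C4, the carbon bearing the methyl group.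

The product is an isoxazoline. Its ring reads O3, N1, C8, C4, C6 and back to O3, which makes five atoms, with one double bond, between N1 and C8. The acetyl group stays on C8, outside the ring. C6 is now bonded to two oxygen atoms, O3 and the methoxy oxygen, and the product as drawn carries no formal charges. C8-C4 and O3-C6 form in the same step. In the calculation, the reacting atoms at the saddle point form a ring of five atoms.

Each number in a solvent rests on single points at the gas-phase geometries, in electronic energy at B3LYP-D3(BJ)/def2-SVP, and is set against the gas phase; the barrier is counted from the complex of the two partners; up to 0.5 kcal/mol counts as about the same. The calculation gives this step a barrier of 10.6 kcal/mol in the gas phase. For acetonitrile, the conductor-like model lowers the barrier by 0.5 kcal/mol; SMD lowers it by 0.4 kcal/mol: both count as about the same as in the gas phase. For toluene, the conductor-like model lowers the barrier by 0.3 kcal/mol; SMD raises it by 0.1 kcal/mol: both count as about the same as in the gas phase. Acetonitrile and toluene leave the barrier about where the other does, 0.2 kcal/mol apart, both in the conductor-like model. The charges are IAO charges. The labelled atoms are C8, N1 and O3 of the nitrile oxide and C4 and C6 of the alkene: at them C8-C4 and O3-C6 form, C8-N1 drops to a double bond, and C4-C6 drops to a single bond. The labelled atoms bear about as much charge, whatever its sign, at the transition state as at the reactant end of the path. Of every 100 steps computed alike whose labelled atoms bear about as much charge, signs aside, at the transition state, acetonitrile in the conductor-like model lowers the barrier in 55, leaves it about the same in 33 and raises it in 12: this step is one of the 33 with about the same barrier; in SMD acetonitrile leaves this step's barrier about the same.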